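How high is the barrier for `C=C/[CH:1]=[N+:8](/C)[CH2-:4].C[C:9]#[C:5]C(F)F>>C=C[C@@H:1]1[N:8](C)[CH2:4][C:5](C(F)F)=[C:9]1C`, and what does its transition state look like?

Good question, and we can take it slowly, beginning with what a forecaster made of the structures alone. The forecaster's first thought on seeing them was that both new bonds would form in one transition state, with the two ends moving unequally.

Let us set out what is drawn. The step drawn here, read from left to right, is a 1,3-dipolar cycloaddition of an azomethine ylide to an alkyne. Partner A is `C=C/[CH:1]=[N+:8](\[CH2-:4])C`, which bears C1, C4 and N8, and partner B is `C[C:9]#[C:5]C(F)F`, which bears C5 and C9. In partner A, N8 carries a methyl group and stands between C1 and C4. C1 bears the vinyl group, and C4 is a bare methylene end with the formal negative charge. In partner B, C5 bears the difluoromethyl group and C9 bears a methyl group. Two bonds form, C1-C9 and C4-C5, and they close a ring of five atoms: C1, N8, C4, C5 and C9. The triple bond between C5 and C9 is drawn as a double bond in the product, and the double bond between C1 and N8 as a single bond.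

Now follow the forecaster's reasoning. The forecaster reasoned that partner A should be the electron-rich partner. It reasoned that the highest occupied orbital of partner A should weigh most on C4, since C1 would share its density with the vinyl group. The forecaster argued that the difluoromethyl group would make C5 the electrophilic end of the triple bond (probably a mistake, as such a group usually makes the far carbon, here C9, the electrophilic end), while the methyl group on C9 would donate slightly. From the forecaster's pairing one would expect C4 to meet C5 and the C4-C5 distance to be clearly the shorter of the two at the transition state. The vinyl and methyl groups flanking the other end should stretch C1-C9 further. The forecaster judged partner A to be highly reactive and partner B to be only weakly activated, and it weighed these two against each other to guess the barrier. It also expected a strongly exothermic step, since two pi bonds would be traded for two sigma bonds. The forecaster concluded that the transition state should be early, with both forming bonds still long.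

Now we turn to the calculation, one question at a time. The path runs in one stage, and the saddle point on it has a single imaginary frequency of 249i cm-1.

What are the distances there? Take the methylene end, where the optimised structure has C4-C5 at 2.32 Å at the transition state. The forecast of 2.25 Å for C4-C5 was 0.07 Å too short, which counts as a hit. At the vinyl end, the same structure has C1-C9 at 2.65 Å. The forecast of 2.45 Å for C1-C9 was 0.20 Å too short. Set side by side, C1-C9 at the transition state, 2.65 Å, is longer than C4-C5, 2.32 Å. The path closes with C1-C9 at 1.52 Å at the product end of the path and C4-C5 at 1.51 Å.

Distances alone leave open how much bonding exists at the saddle point, so we need one more yardstick. The charges are IAO charges and the bond orders are of Wiberg's kind, in the IAO basis, at B3LYP-D3(BJ)/def2-SVP. Charge moves between the partners at this point: partner A has given up 0.15 e of charge at the transition state, and partner B has taken up 0.15 e of charge at the transition state. The new bonds carry C1-C9 with a bond order of 0.16 at the transition state and C4-C5 with a bond order of 0.25. Within the partners, the saddle point has C1-N8 with a bond order of 1.29, N8-C4 with a bond order of 1.33 and C9-C5 with a bond order of 2.51.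

How far along the way do those new bonds stand? C1-C9 has covered 16% of the way to its product bond order, and C4-C5 has covered 24% of the way to its product bond order. On average the two forming bonds stand at 20% of their change in bond order. The blind forecast that the transition state would be early holds: the transition state is early.

Now the energies. Energies are given in electronic energy at B3LYP-D3(BJ)/def2-TZVP//B3LYP-D3(BJ)/def2-SVP in the gas phase and a barrier is counted from the complex of the two partners, unless something else is named. The frontier orbitals of the two partners make a good place to begin: the gap from the HOMO of partner A to the LUMO of partner B at B3LYP-D3(BJ)/def2-SVP, 4.5 eV, is smaller than the gap from the HOMO of partner B to the LUMO of partner A at B3LYP-D3(BJ)/def2-SVP, 6.9 eV. The whole step comes out with a reaction energy that comes to -63.8 kcal/mol in electronic energy between the minima at the two ends of the path at B3LYP-D3(BJ)/def2-TZVP//B3LYP-D3(BJ)/def2-SVP in the gas phase.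

And the climb itself, which you asked about? On the geometries optimised at B3LYP-D3(BJ)/def2-SVP, the saddle point's and those of the minima on both sides, the barrier in electronic energy above the complex of the two partners in the gas phase comes to 5.2 kcal/mol at B3LYP-D3(BJ)/def2-SVP, 4.5 kcal/mol at B3LYP-D3(BJ)/6-31G(d), 5.3 kcal/mol at M06-2X/6-31G(d), 5.7 kcal/mol at ωB97M-V/def2-TZVP and 5.9 kcal/mol at B3LYP-D3(BJ)/def2-TZVP. The blind forecast of 13.0 kcal/mol for the barrier in electronic energy above the complex of the two partners at B3LYP-D3(BJ)/def2-TZVP//B3LYP-D3(BJ)/def2-SVP in the gas phase was 7.1 kcal/mol too high. This step's reaction energy is better taken from ωB97M-V/def2-TZVP, which on the same geometries gives -76.6 kcal/mol.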